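What could the forecaster see? Only the drawn structures, the list of bonds that change, the method and the question. No energy, no length, no bond order. I start from the same place.

The reactant is `[H]/N=N\[C:1](=O)[CH2:6][CH2:7]C`. C1 is the carbonyl carbon, bonded to the diazene nitrogen and to C6. C6 is a methylene carbon. C7 comes next along the chain and carries H7 and a methyl group. The products are `C[CH:7]=[CH2:6]` and `[H]/N=N\[CH:1]=O`. I read off the changes. C7-H7 breaks. C1-H7 forms. C6-C1 breaks. C6-C7 rises to a double bond. The reacting atoms C1, C6, C7 and H7 close a ring of four atoms at the transition state.

Now the forecaster's reasoning. The forecaster reasoned that a hydrogen crossing so small a ring between two carbons would be costly. The forecaster thought that the diazene conjugation and the methyl group on C7 would help only slightly. It therefore expected a very high barrier. For the geometry, the forecaster pictured a carbon-carbon bond that would be substantially stretched. It expected the migrating hydrogen to sit roughly midway between its two carbons. The forecaster judged that the four-centre motion would be synchronous, and it concluded that the transition state would be central.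

On to the calculation. I begin with geometry and take the hydrogen's old bond. The optimised structures have C7-H7 measuring 1.10 Å at the reactant end of the path and C7-H7 measuring 1.78 Å at the transition state. The forecast of 1.40 Å for C7-H7 came out 0.38 Å too short. The hydrogen's new bond is next: I find C1-H7 measuring 1.20 Å, against C1-H7 measuring 1.11 Å at the product end of the path.

Then the carbon-carbon bond. Here the computed structures show C6-C1 measuring 1.50 Å at the reactant end of the path and C6-C1 measuring 1.65 Å at the transition state. On this distance, the forecast of 2.10 Å for C6-C1 came out 0.45 Å too long.

How far has each bond come? I need a convention: bond orders are Wiberg bond orders in the IAO basis and charges are IAO charges, at B3LYP-D3(BJ)/def2-SVP. C7-H7 has covered 83% of the way to its product bond order at the transition state. C1-H7 has covered 75% of the way to its product bond order. C6-C1 has covered 29% of the way to its product bond order. On these bond orders, the forecast that the motion would be synchronous does not hold. As for the sequence, along the path C7-H7 changes before C6-C1, and along the path C6-C1 lags behind C1-H7. I also note that the path runs in one stage.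

Now the energy. A convention again: what follows is electronic energy at ωB97M-V/def2-TZVP on geometries from B3LYP-D3(BJ)/def2-SVP in the gas phase wherever nothing else is named, with each barrier counted from the minimum at the reactant end of the path. The climb comes out as a 75.9 kcal/mol barrier in electronic energy above the minimum at the reactant end of the path at ωB97M-V/def2-TZVP//B3LYP-D3(BJ)/def2-SVP in the gas phase. The blind forecast of 80.0 kcal/mol for the barrier in electronic energy above the minimum at the reactant end of the path at ωB97M-V/def2-TZVP//B3LYP-D3(BJ)/def2-SVP in the gas phase came out 4.1 kcal/mol too high.

One question is left: where along the path does the saddle point stand? On average the three forming and breaking bonds stand at 62% of their change in bond order at the transition state. Regarding its position, the blind forecast that the transition state would be central does not hold: the transition state is late.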